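How far along its path does the saddle point of this step lie, and does the step go with the others of its class?

Let us begin with the drawing and read off what sits on and next to the reacting atoms: `FC(F)(F)[C:3]1=[C:6](c2ccccc2)[CH2:1][N:7]=[N:4][CH2:9]1>>FC(F)(F)[C:3]([C:6](c1ccccc1)=[CH2:1])=[CH2:9].[N:7]#[N:4]`. The molecule on the left is built on a six-membered ring of four carbons and two nitrogens. Take its atoms in turn. C3 carries a trifluoromethyl group and C6 carries a phenyl group; these two carbons are joined by the ring's carbon-carbon double bond, and neither bears a hydrogen. Beside them lie the two methylene carbons: C1 is bonded to C6, and C9 is bonded to C3. Each methylene carbon has two hydrogens and is bonded to one nitrogen of the ring, C1 to N7 and C9 to N4. N7 and N4 are joined by a double bond and carry no other group. The two sides of the ring differ in one thing as drawn: the methylene carbon C1 stands next to the carbon with the phenyl group, and the methylene carbon C9 stands next to the carbon with the trifluoromethyl group.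

As drawn, from left to right, this step is a retro-Diels-Alder loss of dinitrogen from a 3,6-dihydropyridazine to a diene.

Now go across the arrow. The right side holds two molecules, the diene `[CH2:1]=[C:6]([C:3](=[CH2:9])C(F)(F)F)c1ccccc1` and dinitrogen `[N:7]#[N:4]`. Two bonds break, C1-N7 and C9-N4. That opens the ring at both methylene carbons and leaves the two nitrogens as one molecule, in which N4-N7 has gone from the double bond of the ring to a triple bond. In the carbon chain that remains, C1-C6 rises to a double bond, C3-C9 rises to a double bond, and C6-C3 drops to a single bond. Check this against the drawing: no pair of atoms unbonded on the left is bonded on the right, and every other change is one of order between atoms already joined. The chain reads C1, C6, C3, C9, with a methylene carbon at each end. The phenyl group stays on C6 and the trifluoromethyl group stays on C3, the two inner carbons of the diene. Your question therefore comes down to the two breaking bonds, C1-N7 and C9-N4, and how far they have come at the saddle point.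

At B3LYP-D3(BJ)/def2-SVP in the gas phase: electronic energies, counted from the minimum at the reactant end of the path; a bond's progress is the share made of its change in Wiberg bond order between the path's two ends. 10.9 kcal/mol is the barrier, -31.0 kcal/mol the reaction energy. At the saddle point C1-N7 measures 1.84 Å (bond order 0.57) and C9-N4 measures 1.84 Å (bond order 0.57). At the saddle point the two breaking bonds have come 40% of their way on the mean; its class, 274 steps computed alike, has a median of 38%, with eight of ten from 35% to 41%: this step lies at the upper edge of that span, within a point of its end. Up to a reaction energy of -31.5 kcal/mol, their median, these steps make up the more downhill half, with saddle points at a median of 38%; the other half at 39%: within a point of each other: in this class the two halves do not part; this step is of the less downhill half. Three classes, computed alike and ordered by their median reaction energies, each with that median and, behind it, the median of how far the bonds have come at its saddle points: this step's own class, 274 steps: -31.5 kcal/mol, 38%; 142 steps of the kind a loss of carbon dioxide from a beta-lactone ([2+2] cycloreversion to an alkene): -14.7 kcal/mol, 59%; 74 steps of the kind a loss of dinitrogen from a 2,5-disubstituted tetrazole to a nitrile imine: +20.4 kcal/mol, 68%. Within 3 points of the median of this step's class: there lie eight of ten or more of its steps, and so much a next step of the class has to allow for. With the geometries unchanged, a better level, ωB97M-V/def2-TZVP, gives this step a reaction energy of -36.6 kcal/mol. At ωB97M-V/def2-TZVP the median reaction energy for this step's class would be about -36 kcal/mol in place of -31.5 kcal/mol.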